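Around the reacting atoms the drawing shows a sulfur bearing a methyl group and an alkene carbon bearing a para-nitrophenyl group: `C[S@:4](=O)[O:7][CH2:9][C:8](c1ccc([N+](=O)[O-])cc1)=[CH2:5]>>C[S@@:4](=O)([CH2:5][C:8](c1ccc([N+](=O)[O-])cc1)=[CH2:9])=[O:7]`. As drawn, from left to right, this step is a [2,3] rearrangement of an allyl sulfinate to an allyl sulfone. In the sulfinate, S4 carries the methyl group, one oxygen by a double bond and O7 by a single bond. O7 is bonded to the methylene carbon C9, and C9 to C8. C8 carries the aryl ring, whose nitro group stands para to it, and a double bond to the terminal methylene carbon C5. The new bond C5-S4 forms at that terminal carbon, and C9-O7 breaks at the other end of the chain. O7-S4 rises to a double bond. C8-C9 rises to a double bond, and C5-C8 drops to a single bond. At the saddle point the reacting atoms S4, O7, C9, C8 and C5 form a ring of five atoms. In the sulfone, S4 has four neighbours where the sulfinate has three: the methyl group, C5 and two oxygens, each drawn with a double bond. C5 is a methylene carbon between S4 and C8, and C9 has become the terminal methylene carbon. Every barrier is taken from the reactant at its lowest located minimum; all barriers rest on electronic energies from B3LYP-D3(BJ)/def2-SVP; no structure was relaxed in a solvent model: each such model acts on the gas-phase geometries as they are. This step has a barrier of 36.1 kcal/mol in the gas phase and one of 33.6 kcal/mol in a conductor-like polarizable continuum model of toluene, and the shift is -2.5 kcal/mol. Across the 96 steps counted in this class, the barrier shifts by a median of -1.7 kcal/mol, in eight of ten steps by -2.4 kcal/mol to -1.4 kcal/mol; this step is one of the counted; it lies below that span. Turning to a further step of this class, take 1.7 kcal/mol off its barrier in the gas phase to estimate the one in the conductor-like model of toluene; that estimate has a margin of 0.7 kcal/mol, the farthest that the span runs from its median; what the margin covers is the shift's spread among the counted steps, not a model's error. On the present step 36.1 kcal/mol less 1.7 kcal/mol comes out at 34.4 kcal/mol; in the conductor-like model of toluene the calculation finds 33.6 kcal/mol, so that 0.8 kcal/mol lies between the two, outside the margin; without the 1.7 kcal/mol of the rule the gap is 2.5 kcal/mol.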